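Student: How high is the barrier when the alcohol `OCCC1C=C1` hands two hydrogens to its own ring double bond, and what does the saddle point look like?

Let us begin with what a forecaster could see, and what not. It had the drawn structures, `C(C1[CH:3]=[CH:9]1)[CH2:1][OH:6]` and `C(C1[CH2:3][CH2:9]1)[CH:1]=[O:6]`, and the list of bonds that change. It had no number of any calculation. From the drawing anyone can read the following. C1 carries H1 and the hydroxyl oxygen O6, which carries H6. C3 and C9 are the two doubly bonded carbons of a three-membered ring. C1-H1 breaks and O6-H6 breaks. C3-H1 forms and C9-H6 forms. C3-C9 drops to a single bond, and O6-C1 rises to a double bond, so the product is an aldehyde with a saturated three-membered ring. At the saddle point the reacting atoms form a ring of six atoms.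

The forecaster reasoned that saturating a double bond inside so small a ring should release a great deal of energy. It thought that breaking two sigma bonds in one motion would be costly, and it expected the energy release to bring that cost down without making the step easy. On the look of the transition state, the forecaster argued that the energy release should push it toward the reactant side, but it expected the twofold bond breaking to keep it near the middle. Its guess was therefore central. The forecaster pictured H1 as hydride-like and expected C1-H1 to be clearly stretched. It expected the forming C9-H6 contact to be the longer of the two distances it named.

The data set of Grambow, Pattanaik and Green gives the saddle point and the energies at ωB97X-D3/def2-TZVP: electronic energies with zero-point energy in the gas phase, each side as the set optimised it. Ours, at B3LYP-D3(BJ)/def2-SVP on the set's geometries, are the bond orders (Wiberg, IAO basis), the IAO charges and any energy named at that level. The set checked that the motion of the imaginary mode fits the bonds that change, and it reports no path followed down from the saddle point. In the set the step runs the other way round, from the side told here as the product; the barrier at the set's level is counted from the set's own energies of the saddle point and of the side told here as the reactant.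

Take the carbon-to-carbon hydrogen transfer to begin with. The optimised reactant has C1-H1 at 1.10 Å in the reactant, and the saddle point has C1-H1 at 1.35 Å at the transition state. On that distance, the forecast of 1.38 Å for C1-H1 came out 0.03 Å too long, which counts as a hit. The partner bond of H1 appears as C3-H1 at 1.38 Å.

Now the hydroxyl hydrogen. The saddle point shows O6-H6 at 1.11 Å and C9-H6 at 1.50 Å. The forecast of 1.45 Å for C9-H6 came out 0.05 Å too short, which counts as a hit.

How far has each bond come in bond order? For the pair around H1: C1-H1 has made 49% of its change in bond order, and C3-H1 has made 46% of its change in bond order. Around H6 the shares read as follows: O6-H6 has made 34% of its change in bond order, and C9-H6 has made 31% of its change in bond order. Over all of them, the four forming and breaking bonds have made 40% of their change in bond order on average. As to where the saddle point lies, the blind forecast that the transition state would be central does not hold: the transition state is early.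

The energies come next. The computed balance of the step is a -40.7 kcal/mol reaction energy. The way back has a reverse barrier of 78.0 kcal/mol above the product. In the forward direction the calculation finds a barrier of 37.3 kcal/mol above the reactant. For this height, the blind forecast of 38.0 kcal/mol for the barrier came out 0.7 kcal/mol too high, which counts as a hit.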